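Let us begin with the drawing, and with which groups sit at the reacting atoms: `O=[N+]([O-])c1ccc(-[n:1]2[c:5](=O)[o:2][c:9](-c3ccccc3)[n:8]2)cc1>>O=[C:5]=[O:2].O=[N+]([O-])c1ccc([N-:1][N+:8]#[C:9]c2ccccc2)cc1`. On N1 you find a phenyl ring with a nitro group para to it, and on C9 an unsubstituted phenyl ring. As drawn, from left to right, this step is a loss of carbon dioxide from a 1,3,4-oxadiazol-2(3H)-one to a nitrile imine.

What do you have on the left? One molecule, built round a five-membered ring of N1, C5, O2, C9 and N8. What else sits on that ring? C5 carries an oxygen outside the ring as a carbonyl group, and C9 is doubly bonded to N8.

What do you have on the right? Two molecules. One is carbon dioxide, made up of C5, O2 and that carbonyl oxygen. The other is an open chain: the nitro-bearing aryl ring on N1, then N8, then C9 with its phenyl ring.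

Which bonds are gone? Two break, C9-O2 and N1-C5. And which are new? You will find no pair of atoms that is apart on the left and bonded on the right. Instead, the drawn bond type changes: C5-O2, single in the ring, rises to a double bond in carbon dioxide, and C9-N8, double in the ring, is drawn as a triple bond.

What about formal charges? On the right, N1 bears a negative charge and N8 a positive one, and on the left neither atom bears any. C9 on the right has two neighbours, N8 and a carbon of its phenyl ring. And hydrogens? You will find none on N1, N8, C9, C5 or O2, on either side.

Both levels are run on one set of geometries, from B3LYP-D3(BJ)/def2-SVP; reaction energies are differences between the separate, relaxed molecules of the two sides; the comparison is of electronic energies in the gas phase. The reaction energy of this step is 41.5 kcal/mol at B3LYP-D3(BJ)/def2-SVP, 33.7 kcal/mol at B3LYP-D3(BJ)/def2-TZVP: the reaction energy shifts by -7.8 kcal/mol. Among the 111 steps counted for this class, the shift has its median at -7.5 kcal/mol; -7.9 kcal/mol to -6.9 kcal/mol holds eight of ten; this step, one of those counted, lies inside that span. Given a further step of the class, the reaction energy at B3LYP-D3(BJ)/def2-TZVP is estimated as the one at B3LYP-D3(BJ)/def2-SVP less 7.5 kcal/mol, allowing 0.6 kcal/mol, that span's farthest reach from its median; the margin is on the shift between the two levels alone, not on how accurate either level is. This step by the rule: 41.5 kcal/mol less 7.5 kcal/mol comes to 34.0 kcal/mol, where B3LYP-D3(BJ)/def2-TZVP gives 33.7 kcal/mol, a gap of 0.3 kcal/mol, inside the margin. B3LYP-D3(BJ)/def2-TZVP puts this step's reaction energy too low: on the same geometries ωB97M-V/def2-TZVP gives +46.0 kcal/mol.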